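How far does the barrier of the step below differ between two kinds of calculation, and what allowance does that leave for a next step of its class?

In the triazine `CC(=O)N[c:4]1nc[cH:2][n:7][n:5]1`, C4 bears the acetamido group through the amide nitrogen and has N5 as one ring neighbour and an unlabelled ring nitrogen as the other. C2 bears a hydrogen, and its ring neighbours are N7 and an unlabelled ring carbon. N5 and N7 are bonded to each other and carry no substituent. In the alkyne `Fc1ccc([C:6]#[CH:9])cc1`, C6 bears the para-fluorophenyl group and C9 bears a hydrogen. The reaction as drawn is `CC(=O)N[c:4]1nc[cH:2][n:7][n:5]1.Fc1ccc([C:6]#[CH:9])cc1>>CC(=O)N[c:4]1nc[cH:2][c:6](-c2ccc(F)cc2)[cH:9]1.[N:7]#[N:5]`.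

The step drawn here, read from left to right, is a Diels-Alder reaction of a triazine or pyridazine with an alkyne in which dinitrogen leaves in the same kinetic step. From the saddle point the path followed at this level leads down to the aromatic ring and dinitrogen and passes the bicyclic adduct's geometry without stopping at a minimum.

Two new carbon-carbon bonds link the partners. C4-C9 forms between the ring carbon with the acetamido group and the terminal alkyne carbon. C2-C6 forms between the ring carbon with the hydrogen and the alkyne carbon with the aryl group. C4-N5 breaks and N7-C2 breaks. N5 and N7 leave as dinitrogen, `[N:7]#[N:5]`, with a triple bond between them, and the C6-C9 triple bond becomes an aromatic bond. What is new in `CC(=O)N[c:4]1[cH:9][c:6](-c2ccc(F)cc2)[cH:2]cn1` is a six-membered pyridine ring, in which the alkyne carbons C6 and C9 occupy the positions of N7 and N5. C4 now bears C9, and C2 now bears C6.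

Both barriers are electronic energies in the gas phase, counted from the separated molecules, on geometries from B3LYP-D3(BJ)/def2-SVP. +2.5 kcal/mol: by so much this step's barrier moves from B3LYP-D3(BJ)/def2-SVP, 22.9 kcal/mol, to ωB97M-V/def2-TZVP, 25.4 kcal/mol. In its class 296 steps are computed alike, median move +4.1 kcal/mol; eight of ten of those steps lie between +3.0 kcal/mol and +6.4 kcal/mol: this step lies under the lower end of that span. Take what B3LYP-D3(BJ)/def2-SVP gives for the barrier of a next step computed alike, add the class's median, and the result estimates the ωB97M-V/def2-TZVP barrier within an allowance of 2.3 kcal/mol: the sum lay that near in eight of ten or more of the steps counted. With nothing added this step's barriers at B3LYP-D3(BJ)/def2-SVP and at ωB97M-V/def2-TZVP lie 2.5 kcal/mol apart; once the median is added the distance is 1.6 kcal/mol (the sum: 27.0 kcal/mol): within the allowance; that allowance is the span's longer side from the median: a step can lie beyond the end nearer the median and within the allowance. This step is one of the 296 steps counted.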